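How high is the climb to cut one ring bond in this four-membered ketone?

The step as drawn is `C[Si](C)(C)C[C:1]1=[CH:9][C:3](=O)[C@@H:2]1C>>C[Si](C)(C)C/[C:1](=[CH:2]/C)[CH:9]=[C:3]=O`. The step drawn here, read from left to right, is an electrocyclic ring opening of a cyclobutenone to a vinylketene.

I start with the left side. The reactant has a four-membered ring. Its atoms run C1, C9, C3, C2 and back to C1. C3 carries the carbonyl oxygen. C2 carries a methyl group and a hydrogen. C1 carries the trimethylsilylmethyl group and is double-bonded to C9. C9 carries a hydrogen.

Now the right side. The ring is gone. C3-C2 breaks. C1-C2 rises to a double bond. C9-C1 drops to a single bond. C3-C9 rises to a double bond, and C3 keeps its oxygen. The methyl group stays on C2, and the trimethylsilylmethyl group stays on C1.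

I now have my questions. How long is C3-C2 at the saddle point? What do C3-C9, C1-C2 and C9-C1 look like there? Does charge pile up at either end of the breaking bond? Where does the saddle point lie between the two ends?

I take the length next. The optimised reactant has C3-C2 at 1.57 Å at the reactant end of the path, and the saddle point has C3-C2 at 2.12 Å at the transition state.

Bond orders are Wiberg bond orders in the IAO basis and charges are IAO charges, at B3LYP-D3(BJ)/def2-SVP. For the breaking bond I read a bond order of 0.41 for C3-C2 at the transition state, and C3-C2 has covered 58% of the way to its product bond order. Along the carbon frame I find a bond order of 1.38 for C3-C9, a bond order of 1.31 for C1-C2 and a bond order of 1.32 for C9-C1.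

Where does that put the structure between the two ends? This is a central transition state.

Now the charges at the two ends of the breaking bond. For the methyl-bearing carbon, the calculation has a charge of -0.15 e on C2 at the reactant end of the path, and then a charge of -0.22 e on C2 at the transition state. For the carbonyl carbon, the pair is a charge of 0.37 e on C3 at the reactant end of the path and a charge of 0.39 e on C3 at the transition state.

Does anything interrupt the way from one end to the other? The path has a single stage.

That leaves the height. Barriers are counted from the minimum at the reactant end of the path; unless something else is named they are given in electronic energy, in the gas phase, at ωB97M-V/def2-TZVP//B3LYP-D3(BJ)/def2-SVP. The climb comes out as a 31.8 kcal/mol barrier at ωB97M-V/def2-TZVP//B3LYP-D3(BJ)/def2-SVP in the gas phase, in electronic energy, above the minimum at the reactant end of the path.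

And where does the step end? The vinylketene stands at a reaction energy of 3.6 kcal/mol at ωB97M-V/def2-TZVP//B3LYP-D3(BJ)/def2-SVP in the gas phase, in electronic energy, between the minima at the two ends of the path.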